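Let us put the step on the board, labels and all: `C[N+:1](C)(C)[N-:6][C:8](=[O:4])[c:9]1cccc(C#N)c1>>C[N:1](C)C.N#Cc1ccc[c:9]([N:6]=[C:8]=[O:4])c1`. N1 carries three methyl groups and a formal positive charge. Its neighbour N6 carries the formal negative charge and is bonded to the acyl carbon C8, which holds O4 as its carbonyl oxygen. C8 is joined to C9 of a benzene ring, and a cyano group stands on that ring, meta to C9.

As drawn, from left to right, this step is a Curtius-type rearrangement of an N-acyl aminimide, the carbon group passing from the acyl carbon to nitrogen as the tertiary amine leaves.

Reading across the arrow, we see N6-N1 break, and that bond's loss frees `CN(C)C`. C9-C8 breaks as well, and C9-N6 forms. C8-N6 rises to a double bond in `N#Cc1cccc(N=C=O)c1`. The cyano group stays on its ring carbon as drawn.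

We have one saddle point for this step. It and the minima on both sides were optimised at B3LYP-D3(BJ)/def2-SVP, and every other level on our board is a single point on those geometries. How high is the barrier at each level? How far apart do the numbers stand from one level to the next? And what reaction energy goes with each of them?

One convention before we write any energy down: what follows is electronic energy at B3LYP-D3(BJ)/def2-SVP in the gas phase wherever nothing else is named, with each barrier counted from the reactant at its lowest located minimum.

We start with the shifts, and the dispersion term gets the first line on the board. At B3LYP-D3(BJ)/def2-SVP, in electronic energy, the D3(BJ) dispersion term raises the barrier, counted from the reactant at its lowest located minimum, by 2.1 kcal/mol. Now we leave that functional and write the next line: set against B3LYP-D3(BJ)/def2-SVP, M06-2X/6-31G(d)//B3LYP-D3(BJ)/def2-SVP raises the barrier, counted from the reactant at its lowest located minimum, by 5.4 kcal/mol, both in electronic energy in the gas phase. Then we take the third functional, with its own basis set: set against B3LYP-D3(BJ)/def2-SVP, ωB97X-D/def2-TZVP//B3LYP-D3(BJ)/def2-SVP raises the barrier, counted from the reactant at its lowest located minimum, by 1.8 kcal/mol, both in electronic energy in the gas phase.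

With the shifts up, we can write the barriers themselves, in the same order of levels. With the saddle point and the minima on both sides kept as optimised at B3LYP-D3(BJ)/def2-SVP, the barrier in electronic energy above the reactant at its lowest located minimum in the gas phase comes to 37.7 kcal/mol at B3LYP-D3(BJ)/def2-SVP, 35.6 kcal/mol at B3LYP/def2-SVP, 43.1 kcal/mol at M06-2X/6-31G(d) and 39.5 kcal/mol at ωB97X-D/def2-TZVP.

Now we turn to the two ends of the arrow, the amine and the other product set against the starting molecule. The calculation gives a reaction energy of -15.6 kcal/mol in electronic energy between the separate, relaxed molecules of the two sides at B3LYP-D3(BJ)/def2-SVP in the gas phase. Beside it on the board we write a reaction energy of -23.3 kcal/mol in electronic energy between the separate, relaxed molecules of the two sides at B3LYP/def2-SVP//B3LYP-D3(BJ)/def2-SVP in the gas phase. The next entry is a reaction energy of -9.7 kcal/mol in electronic energy between the separate, relaxed molecules of the two sides at M06-2X/6-31G(d)//B3LYP-D3(BJ)/def2-SVP in the gas phase. The line that closes our list is a reaction energy of -16.5 kcal/mol in electronic energy between the separate, relaxed molecules of the two sides at ωB97X-D/def2-TZVP//B3LYP-D3(BJ)/def2-SVP in the gas phase.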